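`CCC(=O)[N-:6][N+:3](C)=[CH2:1].OC[C:5]#[CH:8]`

C1-C8 and N6-C5 are the two bonds you have to make in `CCC(=O)[N-:6][N+:3](C)=[CH2:1].OC[C:5]#[CH:8]>>CCC(=O)[N:6]1[N:3](C)[CH2:1][CH:8]=[C:5]1CO`, and none has to break. The step drawn here, read from left to right, is a 1,3-dipolar cycloaddition of an azomethine imine to an alkyne. What are you looking at on the left? The first molecule is a chain of three atoms: C1, a methylene end, is double-bonded to N3, and N3, which has a positive formal charge and a methyl group, is bonded to N6, which has a negative formal charge and a propanoyl group. Its partner is an alkyne whose triple bond joins C8, carrying one hydrogen, to C5, carrying a hydroxymethyl group. Which end meets which? As drawn, the methylene end C1 takes the hydrogen-bearing C8, and N6 takes C5, the carbon with the hydroxymethyl group. C1-N3 drops to a single bond. C8-C5 goes from triple to double. And what do you get? The product is a neutral five-membered ring of two nitrogens and three carbons. A barrier is counted from the separated molecules; the level is B3LYP-D3(BJ)/def2-SVP throughout, and the kind of energy is electronic; nothing was optimised in a solvent model: the gas-phase geometries are kept, and the energy in such a model is computed on them as they are. For this step the calculation gives a barrier of 3.0 kcal/mol in the gas phase and of 4.3 kcal/mol in a conductor-like polarizable continuum model of acetonitrile; that makes a shift of +1.3 kcal/mol. With 187 steps of this class counted, this change of medium moves the barrier by +3.1 kcal/mol in the median; +1.7 kcal/mol to +5.7 kcal/mol covers eight of ten steps; this step is one of the counted; it lies below that span. Where a further step of this class comes in, its barrier in the gas phase plus 3.1 kcal/mol stands for the one in the conductor-like model of acetonitrile, plus or minus 2.6 kcal/mol (so far does the span reach from its median); the margin is as wide as the shift scatters in the class and says nothing of a model's accuracy; the margin of this class is larger than half of its median shift (2.6 kcal/mol against 3.1 kcal/mol): in eight of ten counted steps the barrier shifts the same way, by +1.7 kcal/mol at one end and +5.7 kcal/mol at the other. With this step's own numbers the rule reads 3.0 kcal/mol plus 3.1 kcal/mol, or 6.1 kcal/mol; the barrier computed in the conductor-like model of acetonitrile is 4.3 kcal/mol, a distance of 1.8 kcal/mol, inside the margin; had nothing been added, only 1.3 kcal/mol would lie between the two: this step is served better without the rule; the margin goes by the span's longer side, so a step past the end that lies nearer the median may still be inside it.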